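`CC/[CH:8]=[N+:9](/C)[CH2-:1].CO[C:6](C)=[CH2:5]`

Two bonds to make, C8-C6 and C1-C5, and none to break: `CC/[CH:8]=[N+:9](/C)[CH2-:1].CO[C:6](C)=[CH2:5]>>CC[C@H:8]1[N:9](C)[CH2:1][CH2:5][C@@:6]1(C)OC`. As drawn, from left to right, this step is a 1,3-dipolar cycloaddition of an azomethine ylide to an alkene.

The ylide `[CH2-:1]/[N+:9](C)=[CH:8]\CC` is a chain of three atoms, C8, N9 and C1. C8 carries an ethyl group and a hydrogen and is double-bonded to N9. N9 carries a methyl group and the formal positive charge. C1 is a methylene carbon with the formal negative charge. The alkene `[CH2:5]=[C:6](C)OC` has its double bond between C5 and C6: C5 is a bare methylene end, and C6 carries a methyl group and a methoxy group. C8-N9 drops to a single bond and C6-C5 drops to a single bond. The product `CC[C@H:8]1[N:9](C)[CH2:1][CH2:5][C@@:6]1(C)OC` has a new five-membered ring, a saturated one with a neutral tertiary amine at N9. C8 now bears the ethyl group and a hydrogen as a stereocentre, and C6 is a quaternary stereocentre with its methyl and methoxy groups. The saddle point here is the endo one, with methyl as the reference group.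

Both barriers are electronic energies in the gas phase, counted from the separated molecules, on geometries from B3LYP-D3(BJ)/def2-SVP. Between B3LYP-D3(BJ)/def2-SVP and B3LYP-D3(BJ)/def2-TZVP this step's barrier moves by +4.8 kcal/mol: from 5.4 kcal/mol to 10.2 kcal/mol. The median move among 170 steps of its class computed alike is +3.6 kcal/mol; the middle eight tenths reach from +2.7 kcal/mol to +4.7 kcal/mol: this step lies over the upper end of that span. What carries over to a next step computed alike is the barrier at B3LYP-D3(BJ)/def2-SVP plus the class's median, with an allowance of 1.1 kcal/mol, as an estimate of the barrier at B3LYP-D3(BJ)/def2-TZVP: no fewer than eight of ten counted steps lay within the allowance. This step's own barriers, 5.4 kcal/mol at B3LYP-D3(BJ)/def2-SVP and 10.2 kcal/mol at B3LYP-D3(BJ)/def2-TZVP, differ by 4.8 kcal/mol; with the median added the sum reads 9.0 kcal/mol and misses by 1.2 kcal/mol: outside the allowance. This step belongs to the 170 steps counted.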